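`c1ccc([C:7](=[O:8])[N-:2][N+:9]#[C:4]c2ccco2)cc1`

One change between the two structures: the group on C4 is 2-furyl in `[O:8]=[C:7]([N-:2][N+:9]#[C:4]c1ccco1)c1ccccc1` and 4-bromophenyl in `[O:8]=[C:7]([N-:2][N+:9]#[C:4]c1ccc(Br)cc1)c1ccccc1`. Everything else is identical, including the phenyl group on C7.

Both reactants are drawn as an open chain. O8 is double-bonded to C7, C7 is joined to N2, which carries the negative charge, N2 is joined to N9, which carries the positive charge, and N9 is triple-bonded to C4. The step ties the two ends of this chain to each other, written out for the 2-furyl member as `c1ccc([C:7](=[O:8])[N-:2][N+:9]#[C:4]c2ccco2)cc1>>c1ccc(-[c:7]2[o:8][c:4](-c3ccco3)[n:9][n:2]2)cc1`. C4-O8 forms, and that is the one new bond as drawn. In the same step N2-C7 gains double-bond character, while C4-N9 and C7-O8 go down in bond order. The products, `c1ccc(-c2nnc(-c3ccco3)o2)cc1` and `Brc1ccc(-c2nnc(-c3ccccc3)o2)cc1`, each hold a five-membered ring with one oxygen and two nitrogens.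

Note for later: the varied group sits directly on C4, an atom that gains a bond. It is attached to the very carbon where the ring closes.

Open questions. What does swapping this group do to the barrier? Does the new bond stand at a different length at the transition state? What charge sits on the two atoms that are meeting? And does the swap change where the step ends?

Barrier next. The level is ωB97M-V/def2-TZVP//B3LYP-D3(BJ)/def2-SVP in the gas phase and the energies are given in electronic energy, unless something else is named; a barrier is counted from the reactant at its lowest located minimum. Going through the pair, from the 4-bromophenyl member to the 2-furyl member the barrier in electronic energy above the reactant at its lowest located minimum at ωB97M-V/def2-TZVP//B3LYP-D3(BJ)/def2-SVP in the gas phase goes down by 1.3 kcal/mol, from 4.9 kcal/mol to 3.6 kcal/mol.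

Now the two transition states, beginning with the bond at the varied carbon. How long is C4-O8 in each? C4-O8 at the transition state of the 4-bromophenyl member, 2.31 Å, and that bond at the transition state of the 2-furyl member, 2.29 Å, are about the same.

Then the charges on the two ends of that bond. Bond orders are Wiberg bond orders in the IAO basis and charges are IAO charges, at B3LYP-D3(BJ)/def2-SVP. On the carbon that carries the varied group, the charge on C4 at the transition state of the 4-bromophenyl member, 0.19 e, is more positive than that at the transition state of the 2-furyl member, 0.13 e. The other end, O8, holds -0.45 e on O8 at the transition state of the 2-furyl member, beside -0.47 e on O8 at the transition state of the 4-bromophenyl member.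

Where along the path do the two saddle points stand? In the calculation, the transition state is early in both members.

Where does the step end once the ring is closed? The reaction energy in electronic energy between the separate, relaxed molecules of the two sides at ωB97M-V/def2-TZVP//B3LYP-D3(BJ)/def2-SVP in the gas phase for the 4-bromophenyl member, -41.6 kcal/mol, and that for the 2-furyl member, -41.0 kcal/mol, are about the same.

And how do the two barriers look at the level used for the geometries? The barrier in electronic energy above the reactant at its lowest located minimum at B3LYP-D3(BJ)/def2-SVP in the gas phase for the 4-bromophenyl member, 6.3 kcal/mol, and that for the 2-furyl member, 5.9 kcal/mol, are about the same.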